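`CC(C)/[CH:2]=[S+:8]/[O-:7].CO/[CH:5]=[CH:3]/C`

The bonds at stake are C2-C5 and O7-C3, both absent on the left of `CC(C)/[CH:2]=[S+:8]/[O-:7].CO/[CH:5]=[CH:3]/C>>CO[C@@H:5]1[C@H:2](C(C)C)[S:8][O:7][C@H:3]1C` and both present on the right. Two bonds form, and the drawing marks none as broken: C2-S8 drops to a single bond, and C5-C3 drops to a single bond.

Who carries what? In `CC(C)/[CH:2]=[S+:8]/[O-:7]`, C2 bears an isopropyl group and a hydrogen and is double-bonded to S8; S8 has the formal positive charge and O7 the formal negative one. In `CO/[CH:5]=[CH:3]/C`, C5 bears a methoxy group, C3 bears a methyl group, and the two are joined by a double bond. Does the drawing say which end goes to which end? It does: C2 pairs with C5, and O7 pairs with C3. In `CO[C@@H:5]1[C@H:2](C(C)C)[S:8][O:7][C@H:3]1C`, C5 is bonded to C2 and C3, C3 to O7, O7 to S8, and S8 to C2. That closes a ring of five atoms. The transition state of this path is exo, with the methyl group as the reference.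

The step drawn here, read from left to right, is a 1,3-dipolar cycloaddition of a sulfine (a thiocarbonyl oxide) to an alkene. This sulfine has two forms, and this step starts from the one with the larger group on carbon across from the oxygen; its barrier and reaction energy count from that form alone.

What the path does is for the calculation to say. Its terms come first: unless something else is named, an energy here is an electronic energy at B3LYP-D3(BJ)/def2-SVP in the gas phase and a barrier is counted from the complex of the two partners, and by bond order is meant the Wiberg bond order in the IAO basis.

Where does the transition state lie? 47% of the stretch of the path in which the bonds change lies before the transition state. What do C2-C5 and O7-C3 measure at that point? Once 47% of the stretch of the path in which the bonds change lies behind, the electronic energy at B3LYP-D3(BJ)/def2-SVP in the gas phase has come to 18.5 kcal/mol above the complex of the two partners; C2-C5 measures 2.12 Å (bond order 0.44), O7-C3 measures 2.17 Å (0.32).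

How high is the barrier? The calculation gives a barrier of 18.5 kcal/mol above the complex of the two partners, in electronic energy at B3LYP-D3(BJ)/def2-SVP in the gas phase. Beside it stands a barrier of 26.9 kcal/mol above the complex of the two partners, in electronic energy at ωB97M-V/def2-TZVP//B3LYP-D3(BJ)/def2-SVP in the gas phase.

How far have the two forming bonds come at the transition state? The two forming bonds have made 39% of their change in bond order at the transition state, on average: by that measure (under 40% early, over 60% late) it is early; where it lies on the way, in per cent of the stretch, is another measure.

Is there any intermediate to look for between the two ends? The path runs in one stage.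

And what do C2-C5 and O7-C3 measure on the other side of the transition state? Once 98% of the stretch of the path in which the bonds change lies behind, the electronic energy at B3LYP-D3(BJ)/def2-SVP in the gas phase has come to 17.7 kcal/mol below the complex of the two partners; C2-C5 measures 1.62 Å (bond order 0.94), O7-C3 measures 1.60 Å (0.86).

The point at 98% of that stretch is not the path's end: its energy stands 12.0 kcal/mol above the minimum at the product end of the path. For the whole step the calculation finds a reaction energy that comes to -29.7 kcal/mol between the minima at the two ends of the path, in electronic energy at B3LYP-D3(BJ)/def2-SVP in the gas phase. The def2-SVP basis is too small for the bonds of oxidised sulfur. With the geometries unchanged, a better level, ωB97M-V/def2-TZVP, gives this step a reaction energy of -24.4 kcal/mol.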